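Note to self, start with what hangs on the reacting atoms in `C[C:7]1=[C:10](c2ccncc2)[C:4](=[O:5])[C:2](=[O:6])[O:1]1>>C[C:7]([C:10](c1ccncc1)=[C:4]=[O:5])=[O:1].[C-:2]#[O+:6]`: C7 bears a methyl group, C10 bears a pyridine ring through the ring carbon opposite the ring nitrogen, and C4 and C2 bear O5 and O6 as carbonyl oxygens. As drawn, from left to right, this step is a loss of carbon monoxide from a furan-2,3-dione to an alpha-oxoketene.

The reactant `C[C:7]1=[C:10](c2ccncc2)[C:4](=[O:5])[C:2](=[O:6])[O:1]1` is a five-membered ring of O1, C2, C4, C10 and C7. The ring oxygen O1 is bonded to C2 and C7. C7 and C10 share the one carbon-carbon double bond of the ring, which puts the methyl group and the pyridine ring on adjacent alkene carbons. C2 and C4 are adjacent carbonyl carbons: C2, with O1 and O6 on it, is the carbon of a ring ester, and C4 is a ketone carbon between C2 and C10. No ring atom of the five carries a hydrogen.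

Two bonds break, and both are at C2: O1-C2 and C2-C4. That leaves C2 bonded to O6 alone, as a separate molecule, `[C-:2]#[O+:6]`. C2-O6 rises to a triple bond as drawn, with a formal minus charge on C2 and a formal plus charge on O6. In the remaining atoms, O1-C7 rises to a double bond, C10-C7 drops to a single bond, and C4-C10 rises to a double bond. The five-membered ring is gone, and `C[C:7](=[O:1])[C:10](=[C:4]=[O:5])c1ccncc1` is an open chain with a new ketone at C7 and a ketene unit running through C10, C4 and O5. No bond of the methyl group or the pyridine ring stands among the changes.

Counted from the reactant at its lowest located minimum; in this class one molecule passes through the saddle point; all at B3LYP-D3(BJ)/def2-SVP in the gas phase, the geometries and harmonic frequencies too. Vibrations keep half a quantum each even at absolute zero: the zero-point energy; its change on the way to the saddle point goes into the barrier. This reaction's barrier: 32.5 kcal/mol in electronic energy, 29.4 kcal/mol with zero-point energy; the correction is -3.1 kcal/mol. In the 313 reactions counted for this class the median correction is -2.8 kcal/mol, four in five from -3.0 kcal/mol to -2.5 kcal/mol. A margin of 0.3 kcal/mol around the electronic barrier less 2.8 kcal/mol took in at least four in five of these reactions: keep it for a further reaction. What the median correction gives here, 29.7 kcal/mol, misses the computed 29.4 kcal/mol by 0.3 kcal/mol: inside the margin.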